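How much does the barrier of this ring closure change when one group on the alkyne partner is swapped for another?

Let us start from the drawn reaction of the acetoxymethyl member: `C/[N+:4]([CH2-:7])=[CH:6]/C.CC(=O)OCC[C:8]#[CH:3]>>CC(=O)OCC[C:8]1=[CH:3][C@@H:6](C)[N:4](C)[CH2:7]1`. The partner `[CH2-:7]/[N+:4](C)=[CH:6]\C` carries its reacting ends at C6 and C7, with N4 between them, and C6 also bears a methyl group. The triple bond offers C3, its terminal carbon, and C8, its inner carbon. C6-C3 and C7-C8 form in the same step, C6-N4 drops to a single bond, and a ring of five atoms closes. In the product, C3 and C8 are joined by a double bond.

The methoxycarbonyloxy member meets the same partner, with `[CH:3]#[C:8]COC(=O)OC` as its alkyne. In both alkynes a methylene sits on C8, and the varied group hangs on that methylene. The change therefore stands one atom away from C8, on an atom that makes no new bond. What does a change at that distance do to the barrier? Does it reach the new bonds, and does it alter where the step ends?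

For the energies, the level is ωB97M-V/def2-TZVP//B3LYP-D3(BJ)/def2-SVP in the gas phase, the energies are given in electronic energy and a barrier is counted from the separated molecules, unless something else is named. Now put the two members side by side. From the acetoxymethyl member to the methoxycarbonyloxy member the barrier in electronic energy above the separated molecules at ωB97M-V/def2-TZVP//B3LYP-D3(BJ)/def2-SVP in the gas phase goes down by 2.9 kcal/mol, from 1.0 kcal/mol to -1.9 kcal/mol.

Next come the transition states, and for these we need a scale: the bond orders are of Wiberg's kind, in the IAO basis and the charges are IAO charges, at B3LYP-D3(BJ)/def2-SVP. The methylene with the varied group is bonded to C8. The bond to ask about next is C7-C8, and then C6-C3, at the other end of the former triple bond. How do these two compare in the acetoxymethyl member? At the transition state of the acetoxymethyl member, C7-C8 and C6-C3 are about equally far along. How far along the path do the two members stand? The transition state is early in both members. And what do the shares of bond change and the charges on the four carbons show across the pair? The two members are about the same in the share of its change in bond order that C6-C3 has made, the share of its change in bond order that C7-C8 has made, the charge on C6, the charge on C7, the charge on C3 and the charge on C8, all at the transition state.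

Where does each step end? The reaction energy in electronic energy between the separate, relaxed molecules of the two sides at ωB97M-V/def2-TZVP//B3LYP-D3(BJ)/def2-SVP in the gas phase for the methoxycarbonyloxy member, -88.0 kcal/mol, is lower than that for the acetoxymethyl member, -86.3 kcal/mol.

One comparison of the barriers remains, taken with the method behind the geometries: the barrier in electronic energy above the separated molecules at B3LYP-D3(BJ)/def2-SVP in the gas phase for the acetoxymethyl member, -3.0 kcal/mol, is higher than that for the methoxycarbonyloxy member, -4.6 kcal/mol.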